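`CC[C:5]#[N+:7][O-:1].CC[C:9]#[C:6]C`

Student: If the ethyl group on C9 of the alkyne is replaced by a bromo group, what becomes of the barrier and the transition state?

Tutor: Start with the ring of five reacting atoms, C5, N7, O1, C6 and C9, here in the ethyl member: `CC[C:5]#[N+:7][O-:1].CC[C:9]#[C:6]C>>CC[c:5]1[n:7][o:1][c:6](C)[c:9]1CC`. The bromo member carries these labels too: `CC[C:5]#[N+:7][O-:1].C[C:6]#[C:9]Br>>CC[c:5]1[n:7][o:1][c:6](C)[c:9]1Br`. In each member, C5-C9 forms and O1-C6 forms. The molecule `CCC#[N+][O-]` appears in both reactions, and C6 bears a methyl group in both. The one change is the group on C9: ethyl in one member, bromo in the other. C9 is itself an atom that gains a bond.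

Three questions are open. How high is the barrier in each member? How far have the two new bonds come at each transition state? Where does each reaction end?

Take the barrier now. For all the energies here, the setting, unless another is named: electronic energy, ωB97M-V/def2-TZVP//B3LYP-D3(BJ)/def2-SVP, the gas phase, with a barrier measured from the separated molecules. Setting the two members side by side, from the bromo member to the ethyl member the barrier in electronic energy above the separated molecules at ωB97M-V/def2-TZVP//B3LYP-D3(BJ)/def2-SVP in the gas phase goes up by 2.1 kcal/mol, from 14.7 kcal/mol to 16.8 kcal/mol.

Next come the transition states. The bond orders are of Wiberg's kind, in the IAO basis, at B3LYP-D3(BJ)/def2-SVP. As for where each one sits on the path, the transition state is early in both members. The bond to ask about next is C5-C9, the one that starts on the changed atom, and then O1-C6. Looking at these two bonds in both members, the two members are about the same in the C5-C9 distance, the O1-C6 distance, the mean share of their change in bond order that the two forming bonds have made and the synchronicity, all at the transition state. Looking at the bromo member on its own, at the transition state of the bromo member, C5-C9 and O1-C6 are about equally far along.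

Where does the step end? Each member finishes in its closed ring, and the reaction energy in electronic energy between the separate, relaxed molecules of the two sides at ωB97M-V/def2-TZVP//B3LYP-D3(BJ)/def2-SVP in the gas phase for the ethyl member, -82.7 kcal/mol, is higher than that for the bromo member, -88.7 kcal/mol.

One more pair of barriers comes from the method used for the geometries: the barrier in electronic energy above the separated molecules at B3LYP-D3(BJ)/def2-SVP in the gas phase for the ethyl member, 12.6 kcal/mol, is higher than that for the bromo member, 10.5 kcal/mol.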